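The question is how high the barrier of the step below stands, and which number that word means in each kind of energy.

In `Br[c:4]1o[cH:3][cH:1][cH:6]1` bromine sits on C4, while C3 carries hydrogen, and these two carbons are the ones bonded to the ring oxygen. In `Fc1cccc([CH:5]=[O:2])c1` the carbonyl carbon C5 carries hydrogen and a benzene ring with fluorine in the meta position, and C5 is double-bonded to O2. On the other side stands `Fc1cccc([C@H:5]2[C@:4]3(Br)O[C@@H:3]([CH:1]=[CH:6]3)[O:2]2)c1`. Two bonds form, C4-C5 and C3-O2. C6-C1 rises to a double bond, while C4-C6, C1-C3 and C5-O2 each drop to a single bond. The reacting atoms form a ring of six atoms in an endo transition state.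

The step drawn here, read from left to right, is a hetero-Diels-Alder reaction of a diene with a heterodienophile.

From the structures one would expect a demanding step. The forecaster reasoned that the addition would destroy the special stabilisation of the five-membered ring. It argued that the carbonyl group would be a poor partner in a neutral, uncatalysed addition, with a strong and polar carbon-oxygen double bond. It thought that the conjugation of the aryl ring with the carbonyl group would be lost as well. The gain from the two new bonds should be roughly paid for by these losses.

Throughout, energies are given in electronic energy at ωB97M-V/def2-TZVP//B3LYP-D3(BJ)/def2-SVP in the gas phase and a barrier is counted from the separated molecules, unless something else is named. For the saddle point the calculation gives a barrier of 22.9 kcal/mol above the separated molecules, in electronic energy at ωB97M-V/def2-TZVP//B3LYP-D3(BJ)/def2-SVP in the gas phase. The blind forecast of 33.0 kcal/mol for the barrier in electronic energy above the separated molecules at ωB97M-V/def2-TZVP//B3LYP-D3(BJ)/def2-SVP in the gas phase turned out 10.1 kcal/mol too high.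

Zero-point energy is the vibrational energy that a molecule keeps even in its lowest vibrational state. With that term included, the step has a barrier of 24.0 kcal/mol above the separated molecules, in electronic energy with zero-point energy at ωB97M-V/def2-TZVP//B3LYP-D3(BJ)/def2-SVP in the gas phase. Going from electronic energy to electronic energy with zero-point energy at B3LYP-D3(BJ)/def2-SVP in the gas phase raises the barrier, counted from the separated molecules, by 1.1 kcal/mol.

Enthalpy is the next kind, and there the saddle point stands at a barrier of 23.4 kcal/mol above the separated molecules, in enthalpy at ωB97M-V/def2-TZVP//B3LYP-D3(BJ)/def2-SVP in the gas phase. Going from electronic energy to enthalpy at B3LYP-D3(BJ)/def2-SVP in the gas phase moves the barrier, counted from the separated molecules, by 0.5 kcal/mol: the two values count as about the same.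

Free energy follows, with a barrier of 37.6 kcal/mol above the separated molecules, in free energy (harmonic, 1 atm) at ωB97M-V/def2-TZVP//B3LYP-D3(BJ)/def2-SVP in the gas phase. Going from electronic energy to free energy (harmonic, 1 atm) at B3LYP-D3(BJ)/def2-SVP in the gas phase raises the barrier, counted from the separated molecules, by 14.7 kcal/mol.

The treatment of the low modes is the next choice, and it leads to a barrier of 38.5 kcal/mol above the separated molecules, in free energy (low modes after Grimme, 1 atm) at ωB97M-V/def2-TZVP//B3LYP-D3(BJ)/def2-SVP in the gas phase. Going from electronic energy to free energy (low modes after Grimme, 1 atm) at B3LYP-D3(BJ)/def2-SVP in the gas phase raises the barrier, counted from the separated molecules, by 15.6 kcal/mol.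

The standard state is the last choice. For the harmonic treatment it leads to a barrier of 35.7 kcal/mol above the separated molecules, in free energy (harmonic, 1 M) at ωB97M-V/def2-TZVP//B3LYP-D3(BJ)/def2-SVP in the gas phase. For the low-mode treatment the corresponding value is a barrier of 36.7 kcal/mol above the separated molecules, in free energy (low modes after Grimme, 1 M) at ωB97M-V/def2-TZVP//B3LYP-D3(BJ)/def2-SVP in the gas phase.

That leaves the question of where the step leads. The path has a 14.7 kcal/mol reaction energy between the minima at the two ends of the path, in electronic energy at B3LYP-D3(BJ)/def2-SVP in the gas phase. The step shows a 7.4 kcal/mol reaction energy between the minima at the two ends of the path, in electronic energy at ωB97M-V/def2-TZVP//B3LYP-D3(BJ)/def2-SVP in the gas phase. The calculation finds a 0.8 kcal/mol reaction energy between the separate, relaxed molecules of the two sides, in electronic energy at ωB97M-V/def2-TZVP//B3LYP-D3(BJ)/def2-SVP in the gas phase. The blind forecast of 2.0 kcal/mol for the reaction energy in electronic energy between the separate, relaxed molecules of the two sides at ωB97M-V/def2-TZVP//B3LYP-D3(BJ)/def2-SVP in the gas phase turned out 1.2 kcal/mol too high, which counts as a hit.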